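Look at the diene `FC(F)(F)/[CH:1]=[CH:3]/[CH:7]=[CH2:8]`: a trifluoromethyl group sits directly on C1, an end carbon of the diene where a new bond forms, and C8 at the other end carries only hydrogens. The other member, `C/[CH:1]=[CH:3]/[CH:7]=[CH2:8]`, has a methyl group on C1, and that is the one change. Both dienes meet the dienophile `O=C1C=C(Br)C(=O)[CH:9]=[CH:6]1`, where C9 and C6 are the two ring carbons of the unsubstituted double bond and the bromine sits on the other ring double bond. The reaction as drawn for the first member is `FC(F)(F)/[CH:1]=[CH:3]/[CH:7]=[CH2:8].O=C1C=C(Br)C(=O)[CH:9]=[CH:6]1>>O=C1C=C(Br)C(=O)[C@@H:9]2[CH2:8][CH:7]=[CH:3][C@H:1](C(F)(F)F)[C@H:6]12`. C8-C9 and C1-C6 form. In the drawing, C8-C7, C3-C1 and C9-C6 each drop to a single bond, and C7-C3 rises to a double bond.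

The forecaster reasoned that the dienophile would accept electrons from the diene, and that the barrier would hang on how well the diene gives them. A methyl group on C1 should lift the diene's highest occupied level and strengthen that match. A trifluoromethyl group should drain electrons from the diene, and the orbital gap with the dienophile should widen. The forecaster concluded that the methyl member would have the lower barrier, and it guessed a figure for the gap between the two.

Read every energy as electronic energy at ωB97M-V/def2-TZVP on geometries from B3LYP-D3(BJ)/def2-SVP in the gas phase unless the sentence names something else, and every barrier as measured from the separated molecules. The blind forecast that the methyl member would have the lower barrier holds: the barrier in electronic energy above the separated molecules at ωB97M-V/def2-TZVP//B3LYP-D3(BJ)/def2-SVP in the gas phase for the trifluoromethyl member, 15.4 kcal/mol, is higher than that for the methyl member, 10.8 kcal/mol. On the size of the gap, the blind forecast of 4.0 kcal/mol for the gap by which the methyl member would lie below the other, both barriers taken in electronic energy above the separated molecules at ωB97M-V/def2-TZVP//B3LYP-D3(BJ)/def2-SVP in the gas phase, came out 0.6 kcal/mol too small, which counts as a hit. With the trifluoromethyl group on C1 in place of the methyl group, the barrier in electronic energy above the separated molecules at ωB97M-V/def2-TZVP//B3LYP-D3(BJ)/def2-SVP in the gas phase of the trifluoromethyl member lies 4.6 kcal/mol above that of the methyl member.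

Now the transition states. Bond orders are Wiberg bond orders in the IAO basis and charges are IAO charges, at B3LYP-D3(BJ)/def2-SVP. The change sits on C1. The next bond to ask about is C1-C6. In the optimised structures, C1-C6 at the transition state of the trifluoromethyl member, 2.27 Å, is shorter than that bond at the transition state of the methyl member, 2.37 Å. Then, at the other diene end, C8-C9 at the transition state of the methyl member, 2.07 Å, is shorter than that bond at the transition state of the trifluoromethyl member, 2.20 Å. Within the methyl member, C8-C9 at the transition state of the methyl member, 2.07 Å, is shorter than C1-C6, 2.37 Å. Within the trifluoromethyl member, C1-C6 at the transition state of the trifluoromethyl member, 2.27 Å, is longer than C8-C9, 2.20 Å, and at the transition state of the trifluoromethyl member, C8-C9 and C1-C6 are about equally far along. Along the path, the transition state is early in both members.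

The carbon that carries the group has a charge to compare as well: the charge on C1 at the transition state of the methyl member, -0.06 e, is more positive than that at the transition state of the trifluoromethyl member, -0.16 e. Across the other new bond, the two members are about the same in the charge on C8 and the charge on C9, all at the transition state. For the step as a whole, the reaction energy in electronic energy between the separate, relaxed molecules of the two sides at ωB97M-V/def2-TZVP//B3LYP-D3(BJ)/def2-SVP in the gas phase for the methyl member, -42.4 kcal/mol, and that for the trifluoromethyl member, -42.4 kcal/mol, are about the same.

And the C8-C9 distance at the transition state, set beside the barrier?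

In this pair the lower barrier in electronic energy above the separated molecules at ωB97M-V/def2-TZVP//B3LYP-D3(BJ)/def2-SVP in the gas phase goes with the shorter C8-C9 distance at the transition state.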